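`C/[N:5]=[C:6](\c1ccc(C#N)cc1)[O:7][C:1](C)=O`

A: As drawn, C6 carries N5 through a double bond, O7 through a single bond, and one further group: 4-cyanophenyl in `C/[N:5]=[C:6](/[O:7][C:1](C)=O)c1ccc(C#N)cc1`, cyclopropyl in `C/[N:5]=[C:6](/[O:7][C:1](C)=O)C1CC1`. O7 bears the acetyl group through C1, and N5 bears a methyl group.

B: Which bonds must change?

A: N5-C1 forms and O7-C1 breaks. C6-N5 drops to a single bond and C6-O7 rises to a double bond. For the 4-cyanophenyl member the step is `C/[N:5]=[C:6](\c1ccc(C#N)cc1)[O:7][C:1](C)=O>>C[N:5]([C:6](c1ccc(C#N)cc1)=[O:7])[C:1](C)=O`, and for the cyclopropyl member it is `C/[N:5]=[C:6](\C1CC1)[O:7][C:1](C)=O>>C[N:5]([C:6](C1CC1)=[O:7])[C:1](C)=O`.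

B: And the varied group sits where?

A: It stands on C6, next to N5 and O7, the two atoms between which C1 moves.

B: What could be forecast from the structures alone?

A: The forecaster reasoned that the nucleophilicity of N5 should decide the barrier. It expected the 4-cyanophenyl group to pull density away from N5. It expected the ring bonds of the cyclopropyl group to enrich N5. The forecaster concluded that the cyclopropyl member would have the lower barrier. It also guessed a size for the gap. Energies are given in electronic energy at ωB97M-V/def2-TZVP//B3LYP-D3(BJ)/def2-SVP in the gas phase, unless something else is named, and a barrier is counted from the reactant at its lowest located minimum. The blind forecast that the cyclopropyl member would have the lower barrier holds: the barrier in electronic energy above the reactant at its lowest located minimum at ωB97M-V/def2-TZVP//B3LYP-D3(BJ)/def2-SVP in the gas phase for the cyclopropyl member, 18.3 kcal/mol, is lower than that for the 4-cyanophenyl member, 20.4 kcal/mol.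

B: How wide is the gap?

A: The barrier in electronic energy above the reactant at its lowest located minimum at ωB97M-V/def2-TZVP//B3LYP-D3(BJ)/def2-SVP in the gas phase of the cyclopropyl member lies 2.1 kcal/mol below that of the 4-cyanophenyl member. The blind forecast of 2.5 kcal/mol for the gap by which the cyclopropyl member would lie below the other, both barriers taken in electronic energy above the reactant at its lowest located minimum at ωB97M-V/def2-TZVP//B3LYP-D3(BJ)/def2-SVP in the gas phase, came out 0.4 kcal/mol too large, which counts as a hit.

B: Now the transition states. N5-C1 and O7-C1 both end on atoms bonded to C6. How do those bonds and the charges on the reacting atoms compare?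

A: By bond order is meant the Wiberg bond order in the IAO basis, by charge the IAO charge, at B3LYP-D3(BJ)/def2-SVP. The two members are about the same in the N5-C1 distance, the O7-C1 distance, the charge on N5, the charge on O7 and the charge on C1, all at the transition state.

B: Where does the saddle point lie along the path?

A: The transition state is central in both members.

B: And where does the step end?

A: Each member arrives at its product, `CC(=O)N(C)C(=O)c1ccc(C#N)cc1` and `CC(=O)N(C)C(=O)C1CC1`. The reaction energy in electronic energy between the separate, relaxed molecules of the two sides at ωB97M-V/def2-TZVP//B3LYP-D3(BJ)/def2-SVP in the gas phase for the 4-cyanophenyl member, -15.4 kcal/mol, is higher than that for the cyclopropyl member, -18.0 kcal/mol.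

B: What do the barriers look like at the level of the geometries?

A: There the calculation has this comparison: the barrier in electronic energy above the reactant at its lowest located minimum at B3LYP-D3(BJ)/def2-SVP in the gas phase for the cyclopropyl member, 16.4 kcal/mol, is lower than that for the 4-cyanophenyl member, 17.8 kcal/mol.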